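Which atoms of these two ketenes join, and what does the product look like?

Start with the groups on the reacting atoms, as they are drawn in `BrC=[C:7]=[O:6].O=[C:2]=[CH:4]C(F)(F)F>>O=[C:2]1[O:6]/[C:7](=C\Br)[C@@H:4]1C(F)(F)F`. As drawn, from left to right, this step is a [2+2] cycloaddition of two ketenes to a 4-alkylidene beta-lactone (the diketene type). In the first ketene, `[O:6]=[C:7]=CBr`, C7 stands between O6 and a carbon that carries a bromine atom and a hydrogen. In the second ketene, `O=[C:2]=[CH:4]C(F)(F)F`, C2 stands between an unlabelled oxygen and C4, and C4 carries a hydrogen and the trifluoromethyl group.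

The product side is one molecule, `O=[C:2]1[O:6]/[C:7](=C\Br)[C@@H:4]1C(F)(F)F`. Two bonds form: C4-C7 and C2-O6. The new ring has four atoms, in the order C2, O6, C7, C4. Nothing breaks outright as drawn: C4-C2 drops to a single bond, and C7-O6 drops to a single bond. Within the ring, C2 is a carbonyl carbon and O6 is the ring oxygen. C7 bears the exocyclic double bond to the carbon with the bromine atom. C4 has four different neighbours, namely a hydrogen, the trifluoromethyl group, C2 and C7, and it is drawn as a stereocentre with one configuration.

The comparison is of electronic energies in the gas phase; a reaction energy is the difference between the separate, relaxed molecules of the two sides; both levels are run on one set of geometries, from B3LYP-D3(BJ)/def2-SVP. For this step the calculation gives a reaction energy of -30.8 kcal/mol at B3LYP-D3(BJ)/def2-SVP and of -23.7 kcal/mol at B3LYP-D3(BJ)/def2-TZVP; the shift is +7.1 kcal/mol. Among the 134 steps counted for this class, the shift has a median of +6.4 kcal/mol, eight of ten from +5.9 kcal/mol to +7.2 kcal/mol; not among those counted, this step lies inside that span. As to a further step of the class, add 6.4 kcal/mol to its reaction energy at B3LYP-D3(BJ)/def2-SVP to estimate the one at B3LYP-D3(BJ)/def2-TZVP, allowing 0.8 kcal/mol, as far as that span reaches from the median; that margin is on the change of level alone. This step by the rule: -30.8 kcal/mol plus 6.4 kcal/mol comes to -24.4 kcal/mol; at B3LYP-D3(BJ)/def2-TZVP the calculation gives -23.7 kcal/mol; the two values lie 0.7 kcal/mol apart, inside the margin. B3LYP-D3(BJ)/def2-TZVP puts this step's reaction energy too high: on the same geometries ωB97M-V/def2-TZVP gives -30.1 kcal/mol.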